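The ring to watch has six atoms, the reacting atoms at the saddle point of this step: `O=[N+]([O-])/[CH:4]=[CH:3]/[CH:7]=[CH2:8].C/[CH:2]=[CH:5]/C=O>>C[C@H:2]1[C@H:4]([N+](=O)[O-])[CH:3]=[CH:7][CH2:8][C@@H:5]1C=O`. Reading the labels round it, C4, C3, C7 and C8 come from the chain that carries the nitro group on C4, while C2 and C5 come from the partner with a methyl group on C2 and a formyl group on C5. Two bonds form, C8-C5 and C4-C2. C3-C7 rises to a double bond. C3-C4 drops to a single bond, C8-C7 drops to a single bond and C5-C2 drops to a single bond. In the product, C2 carries the methyl group and sits between C4, with the nitro group, and C5, with the formyl group. As drawn, from left to right, this step is a Diels-Alder reaction.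

The saddle point and the minima on both sides were optimised at B3LYP-D3(BJ)/def2-SVP in the gas phase. The saddle point found there is endo, with formyl as the reference group, and s-cis. As someone planning to make this ring, I have two plain questions. How high is the barrier, and how much energy does the step release? A third question comes with them: how far does each answer differ when the energy is taken at another level on the same set of geometries?

Throughout, energies are given in electronic energy at B3LYP-D3(BJ)/def2-SVP in the gas phase and a barrier is counted from the separated molecules, unless something else is named. The geometry's own level gives a barrier that comes to 11.1 kcal/mol in electronic energy above the separated molecules at B3LYP-D3(BJ)/def2-SVP in the gas phase. For the step as a whole, the calculation has a reaction energy that comes to -39.3 kcal/mol in electronic energy between the separate, relaxed molecules of the two sides at B3LYP-D3(BJ)/def2-SVP in the gas phase.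

Next comes a single point on those geometries with the basis set kept and the dispersion term left out. This single point gives a barrier that comes to 23.0 kcal/mol in electronic energy above the separated molecules at B3LYP/def2-SVP//B3LYP-D3(BJ)/def2-SVP in the gas phase. The step as a whole then comes out with a reaction energy that comes to -29.6 kcal/mol in electronic energy between the separate, relaxed molecules of the two sides at B3LYP/def2-SVP//B3LYP-D3(BJ)/def2-SVP in the gas phase. At B3LYP-D3(BJ)/def2-SVP, in electronic energy, the D3(BJ) dispersion term lowers the barrier, counted from the separated molecules, by 11.9 kcal/mol.

The basis set is the next thing to change, again with the dispersion term left out and the geometries untouched. The single point with the other basis set gives a barrier that comes to 23.5 kcal/mol in electronic energy above the separated molecules at B3LYP/6-31G(d)//B3LYP-D3(BJ)/def2-SVP in the gas phase. For the whole step it gives a reaction energy that comes to -28.6 kcal/mol in electronic energy between the separate, relaxed molecules of the two sides at B3LYP/6-31G(d)//B3LYP-D3(BJ)/def2-SVP in the gas phase. With B3LYP-D3(BJ)/def2-SVP as the reference, B3LYP/6-31G(d)//B3LYP-D3(BJ)/def2-SVP gives a barrier, counted from the separated molecules, that is 12.4 kcal/mol higher, in electronic energy in the gas phase.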